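`COC(OC)[C@H](C)[c:4]1[n:7][s:8][c:9](=O)[o:3]1>>COC(OC)[C@H](C)[C:4]#[N+:7][S-:8].O=[C:9]=[O:3]`

`CC[C@@H](C)[c:4]1[n:7][s:8][c:9](=O)[o:3]1>>CC[C@@H](C)[C:4]#[N+:7][S-:8].O=[C:9]=[O:3]`

As drawn, from left to right, either reaction is a loss of carbon dioxide from a 1,3,4-oxathiazol-2-one to a nitrile sulfide.

The two structures differ in one group: the dimethoxymethyl member carries a dimethoxymethyl group where the ethyl member carries an ethyl group. That group stands on a side-chain carbon that also bears a methyl group and a hydrogen, and this carbon is joined to the ring at C4. The changed group stands on no reacting atom: the side-chain carbon lies between it and C4, the ring atom that loses a bond. Each reactant is a five-membered ring of two carbons, one nitrogen, one sulfur and one oxygen, with a carbonyl oxygen outside the ring. Going round the ring, C4 is bonded to N7, N7 to S8, S8 to C9, C9 to O3, and O3 to C4; the carbonyl oxygen sits on C9. In both members two ring bonds break, C4-O3 and S8-C9, and no bond forms. C9-O3 rises to a double bond. The ring comes apart into two molecules. One is carbon dioxide, built from C9, O3 and the carbonyl oxygen. The other is the nitrile sulfide, with a triple bond drawn between C4 and N7, a positive charge drawn on N7 and a negative charge on S8; the side chain stays on C4 as drawn.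

Every barrier below is an electronic energy at B3LYP-D3(BJ)/def2-SVP; the energies in both media rest on the geometries optimised in the gas phase; a gap is called only where it is larger than 1.0 kcal/mol; the zero of both barriers is the reactant at its lowest located minimum. In the gas phase the barrier is 31.0 kcal/mol for the dimethoxymethyl member and 32.8 kcal/mol for the ethyl member; the dimethoxymethyl member's is the lower by 1.8 kcal/mol. In a conductor-like polarizable continuum model of acetonitrile one finds a barrier of 30.2 kcal/mol for the dimethoxymethyl member and of 30.6 kcal/mol for the ethyl member; at 0.4 kcal/mol apart the two are too close to call. The change from the gas phase to the conductor-like model of acetonitrile moves the dimethoxymethyl member's barrier by -0.8 kcal/mol and the ethyl member's by -2.2 kcal/mol; the gap, the ethyl member's barrier less the dimethoxymethyl member's, goes from +1.8 kcal/mol to +0.4 kcal/mol: a move of 1.4 kcal/mol. Across 189 counted pairs of 157 reactions in this class, a barrier's move has a median size of 1.1 kcal/mol, a gap's move one of 0.5 kcal/mol, and eight of ten gaps move by no more than 1.3 kcal/mol; where the gap is called in the gas phase, in 73 pairs, the order holds in the conductor-like model of acetonitrile in 51, turns in none and is too close to call in 22; the count holds this pair too. Turning to a further pair of the class, carry the gap over from the gas phase to the conductor-like model of acetonitrile unchanged and allow 1.3 kcal/mol, which covers eight cases of ten; against a gap's 0.5 kcal/mol, a barrier's own median move is 1.1 kcal/mol: twice as much or more; the 1.3 kcal/mol comes from the spread of the gaps' moves and holds nothing of the error of the continuum model. This pair's own move of the gap, 1.4 kcal/mol, lies beyond the 1.3 kcal/mol of eight in ten; the order of the two is called in the gas phase and too close to call in the conductor-like model of acetonitrile.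

How often such an estimate holds was counted on some computed cases of the class; for further cases it may hold less often.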